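Which bonds change when this sulfine meets this alkyne, and how high is the barrier of the step?

Begin with the ring of atoms in which the bonds change, and look for it in the reaction as drawn: `Clc1ccc(/[CH:8]=[S+:5]/[O-:9])cc1.Cl[C:7]#[CH:4]>>Clc1ccc([C@H:8]2[S:5][O:9][C:7](Cl)=[CH:4]2)cc1`.

As drawn, from left to right, this step is a 1,3-dipolar cycloaddition of a sulfine (a thiocarbonyl oxide) to an alkyne.

At the saddle point the reacting atoms form a ring of five atoms, and going round it you meet C8, S5, O9, C7 and C4.

Three of those atoms come from the sulfine, `[O-:9]/[S+:5]=[CH:8]/c1ccc(Cl)cc1`. C8 bears one hydrogen and a benzene ring with a chlorine atom in the para position, and it is joined to S5 by a double bond. S5 carries a formal positive charge and is bonded to O9, which carries a formal negative charge. The chain C8, S5, O9 therefore has C8 and O9 as its two ends.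

The other two atoms come from the alkyne, `[CH:4]#[C:7]Cl`. C7 and C4 are joined by a triple bond; C7 bears a chlorine atom and C4 bears a hydrogen.

Now pair up the ends. Two bonds form. C8-C4 is a new bond between the carbon of the sulfine and the hydrogen-bearing carbon of the alkyne. O9-C7 is a new bond between the oxygen and the chlorine-bearing carbon. C8-S5 drops to a single bond, and C4-C7 drops to a double bond. O9-S5 is drawn as a single bond on both sides of the arrow.

The new ring of the product, `Cl[C:7]1=[CH:4][C@@H:8](c2ccc(Cl)cc2)[S:5][O:9]1`, carries no formal charges. C8 bears its hydrogen and its chlorophenyl group and is a stereocentre as drawn, S5 bears nothing beyond its two ring neighbours, and C7 and C4 bear their chlorine and hydrogen on the ring double bond.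

In this class two molecules meet at the saddle point; level, geometries and harmonic frequencies: B3LYP-D3(BJ)/def2-SVP; ideal gases, 298.15 K, 1 atm each; barriers count from the separated molecules.

A Gibbs free energy of activation adds to the electronic barrier the changes in zero-point energy, thermal enthalpy and, times minus the temperature, entropy.

A correction of +12.2 kcal/mol leads from 11.0 kcal/mol in electronic energy to 23.2 kcal/mol in free energy.

Two molecules become one unit at the saddle point, so free motion turns into vibration: the entropy term alone comes to +12.1 kcal/mol.

Four in five of 615 counted reactions of the class show a correction from +12.6 kcal/mol to +15.3 kcal/mol, median +13.8 kcal/mol; here it lies under that range.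

Adding 13.8 kcal/mol to the electronic barrier of each of these reactions gave the one in free energy to within 1.5 kcal/mol in at least four cases in five: the margin to keep.

Here: 11.0 kcal/mol plus 13.8 kcal/mol makes 24.8 kcal/mol, against 23.2 kcal/mol computed: 1.6 kcal/mol apart, outside the margin. A basis as small as def2-SVP describes oxidised sulfur poorly. This step's electronic barrier is better taken from ωB97M-V/def2-TZVP, which on the same geometries gives 19.4 kcal/mol.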